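Which bonds have to be made and broken in `C[CH:8]=[CH2:7].C[C:9](N)=[O:6]>>C[C:9]1(N)[O:6][CH:8](C)[CH2:7]1`, and what barrier does the calculation give for this step? The bonds that change in this step: a carbon-carbon bond forms, a carbon-oxygen bond forms, a carbon-carbon double bond becomes a single bond and a carbon-oxygen double bond becomes a single bond; the members of its class, steps that start from two molecules, drawn from a public data set and recomputed here, share this pattern. The class takes in which changing bonds share an atom and leaves out all else in a structure; in size the members go up to 10 non-hydrogen atoms.

Two new bonds have to be made, C9-C7 and O6-C8; C8-C7 drops to a single bond, and C9-O6 drops to a single bond. One molecule, `C[CH:8]=[CH2:7]`, is propene: C8 carries a methyl group and one hydrogen, and C7 is the methylene end of the double bond. The other, `C[C:9](N)=[O:6]`, is acetamide: C9 carries a methyl group and an amino group and is double-bonded to the oxygen O6. As drawn, the methylene end C7 is joined to the carbonyl carbon C9, and the methyl-bearing C8 is joined to the oxygen O6. At the saddle point the reacting atoms C9, C7, C8 and O6 form a ring of four atoms. The product `C[CH:8]1[CH2:7][C:9](C)(N)[O:6]1` is an oxetane, with a new ring of one oxygen and three carbons. In it C9 bears the methyl group, the amino group, O6 and C7; C8 bears its methyl group, one hydrogen, O6 and C7; C7 is a ring methylene.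

Geometries from B3LYP-D3(BJ)/def2-SVP; on them electronic energies in the gas phase, barriers from the separated molecules. -5.9 kcal/mol: by so much this step's barrier moves from B3LYP/def2-SVP, 62.0 kcal/mol, to B3LYP-D3(BJ)/def2-SVP, 56.1 kcal/mol. Over 193 steps of the class, computed alike, that change has a median of -5.7 kcal/mol; its middle eight tenths run from -7.1 kcal/mol to -4.8 kcal/mol: this step lies inside that span. For a next step of this class computed alike, add the class's median to its barrier at B3LYP/def2-SVP and allow 1.4 kcal/mol either way for the barrier at B3LYP-D3(BJ)/def2-SVP: the sum lay that near in eight of ten or more of the steps counted. If nothing is added, this step's barrier at B3LYP/def2-SVP is 5.9 kcal/mol off the one at B3LYP-D3(BJ)/def2-SVP; adding the median gives 56.3 kcal/mol and leaves 0.2 kcal/mol: within the allowance. This step belongs to the 193 steps counted.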